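Let us start with the bonds. Look at the labelled step, `C[C:4](=[CH2:8])/[CH:7]=[CH:5]/C>>C[C:4]1=[CH:7][CH:5](C)[CH2:8]1`. The bond C5-C8 forms, and it is the only new bond in the drawing. C4-C8 drops to a single bond. C4-C7 rises to a double bond. C7-C5 drops to a single bond. Nothing in the drawing breaks outright.

What does that do to the skeleton? The reactant `[CH2:8]=[C:4](C)/[CH:7]=[CH:5]/C` is an open chain in which C8, C4, C7 and C5 stand in a row, with a methyl group on C4 and another on C5. C8 and C5 are the two ends of that row, so joining them closes a ring, and the product `CC1=CC(C)C1` is a ring of four carbons with one double bond inside it. At the saddle point the reacting atoms form a ring of four atoms.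

Where do the structures come from? The saddle point and the minima on both sides of it were optimised at B3LYP-D3(BJ)/def2-SVP in the gas phase. Every other level that you will hear about today is a single point on those geometries.

Now the questions for you. How high is the barrier for this ring closure? By how much does the number differ when another level is applied to the same structures? And what does the dispersion term contribute?

You need a convention before any energy is said, and it is this: barriers are counted from the minimum at the reactant end of the path; unless something else is named they are given in electronic energy, in the gas phase, at B3LYP-D3(BJ)/def2-SVP.

Take the dispersion term to begin with. In the calculation, at B3LYP-D3(BJ)/def2-SVP, in electronic energy, the D3(BJ) dispersion term moves the barrier, counted from the minimum at the reactant end of the path, by 0.4 kcal/mol, which counts as about the same.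

Next on your list is a level with another name and a triple-zeta basis set. What does it do? The single points say that going from B3LYP-D3(BJ)/def2-SVP to M06-2X/def2-TZVP//B3LYP-D3(BJ)/def2-SVP, in electronic energy in the gas phase, raises the barrier, counted from the minimum at the reactant end of the path, by 1.5 kcal/mol.

And the remaining level, with that same basis set? For this saddle point, going from B3LYP-D3(BJ)/def2-SVP to ωB97M-V/def2-TZVP//B3LYP-D3(BJ)/def2-SVP, in electronic energy in the gas phase, moves the barrier, counted from the minimum at the reactant end of the path, by 0.3 kcal/mol, which counts as about the same.

Those are the shifts. Write them down beside the names of their levels, and keep them tied to this one ring closure.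

How does the reaction energy come out? At the geometry's own level the computed value is a reaction energy of 7.7 kcal/mol in electronic energy between the minima at the two ends of the path at B3LYP-D3(BJ)/def2-SVP in the gas phase. Leaving out the dispersion term gives a reaction energy of 7.7 kcal/mol in electronic energy between the minima at the two ends of the path at B3LYP/def2-SVP//B3LYP-D3(BJ)/def2-SVP in the gas phase. Then comes a reaction energy of 7.2 kcal/mol in electronic energy between the minima at the two ends of the path at M06-2X/def2-TZVP//B3LYP-D3(BJ)/def2-SVP in the gas phase. The list of reaction energies ends with a reaction energy of 5.9 kcal/mol in electronic energy between the minima at the two ends of the path at ωB97M-V/def2-TZVP//B3LYP-D3(BJ)/def2-SVP in the gas phase.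

That leaves the barriers themselves, which you asked about at the start. For this ring closure, the barrier in electronic energy above the minimum at the reactant end of the path in the gas phase, always with the saddle point and the minima on both sides as optimised at B3LYP-D3(BJ)/def2-SVP, comes to 42.5 kcal/mol at B3LYP-D3(BJ)/def2-SVP, 42.9 kcal/mol at B3LYP/def2-SVP, 44.0 kcal/mol at M06-2X/def2-TZVP and 42.8 kcal/mol at ωB97M-V/def2-TZVP.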